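`[H]/N=[C:2](\C)[C:6](=C)[C:8](C)=[O:4]`

The bonds to watch are C2-O4 and C6-C2, in `[H]/N=[C:2](\C)[C:6](=C)[C:8](C)=[O:4]>>[H]/N=[C:2](\C)[O:4][C:8](C)=[C:6]=C`. C2-O4 is the new bond, and C6-C2 breaks. Reading the drawing as a synthetic chemist, I see that C2 carries a methyl group and the nitrogen with its hydrogen, and it keeps both. C6 carries a methylene end and stands between C2 and C8. C8 holds a methyl group and the carbonyl oxygen O4. So the whole C2 unit leaves carbon and lands on oxygen, and O4 ends up as a bridge between C2 and C8. C8-O4 drops to a single bond. C8-C6 rises to a double bond, which puts two double bonds in a row at C6, one to C8 and one to the methylene carbon. At the saddle point, the reacting atoms C2, O4, C8 and C6 form a ring of four atoms.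

The saddle point and the minima on both sides were optimised at B3LYP-D3(BJ)/def2-SVP in the gas phase, and that is the geometry's own level. Every other level here is a single point on those structures. Before I plan anything around this step, I have two questions. How high is the barrier? And how far does that number differ from one level to the next? Unless something else is named, an energy here is an electronic energy at B3LYP-D3(BJ)/def2-SVP in the gas phase, and a barrier is counted from the minimum at the reactant end of the path.

I take the levels in the order their names suggest. In electronic energy in the gas phase, the change from B3LYP-D3(BJ)/def2-SVP to B3LYP/def2-SVP//B3LYP-D3(BJ)/def2-SVP moves the barrier, counted from the minimum at the reactant end of the path, by 0.6 kcal/mol, which counts as about the same. And in electronic energy in the gas phase, the change from B3LYP-D3(BJ)/def2-SVP to M06-2X/def2-TZVP//B3LYP-D3(BJ)/def2-SVP raises the barrier, counted from the minimum at the reactant end of the path, by 3.6 kcal/mol.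

Now the barriers themselves, in that order of levels. The step carries a 79.4 kcal/mol barrier in electronic energy above the minimum at the reactant end of the path at B3LYP-D3(BJ)/def2-SVP in the gas phase. The first single point comes out with a 78.8 kcal/mol barrier in electronic energy above the minimum at the reactant end of the path at B3LYP/def2-SVP//B3LYP-D3(BJ)/def2-SVP in the gas phase. The second single point gives an 83.0 kcal/mol barrier in electronic energy above the minimum at the reactant end of the path at M06-2X/def2-TZVP//B3LYP-D3(BJ)/def2-SVP in the gas phase.

The two ends of the path deserve a look as well. How do the two minima stand against each other? The step has a reaction energy in electronic energy between the minima at the two ends of the path at B3LYP-D3(BJ)/def2-SVP in the gas phase that comes to 29.6 kcal/mol. The first single point brings a reaction energy in electronic energy between the minima at the two ends of the path at B3LYP/def2-SVP//B3LYP-D3(BJ)/def2-SVP in the gas phase that comes to 28.2 kcal/mol. The second single point ends on a reaction energy in electronic energy between the minima at the two ends of the path at M06-2X/def2-TZVP//B3LYP-D3(BJ)/def2-SVP in the gas phase that comes to 27.0 kcal/mol.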